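The bonds to be made and changed in `C[C:4](C)=[S+:3][O-:1].CC[C:8](C(=O)OC)=[CH2:7]>>CC[C@:8]1(C(=O)OC)[O:1][S:3][C:4](C)(C)[CH2:7]1` are C4-C7 and O1-C8, which form, and C4-S3 and C7-C8, which each drop to a single bond. As drawn, O1 is bonded to S3 on both sides of the arrow.

What does each partner bring to these bonds? The partner `C[C:4](C)=[S+:3][O-:1]` brings a chain of three atoms. C4 carries two methyl groups and a double bond to S3, S3 bears a formal plus charge, and O1 at the far end bears a formal minus charge. The partner `[CH2:7]=[C:8](CC)C(=O)OC` brings two atoms. C7 is a methylene end with two hydrogens, joined by a double bond to C8, and C8 carries the ethyl group and the methyl ester group.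

Which end meets which? The chain has C4 and O1 as its ends, and the alkene has C7 and C8 as its ends. The drawing joins C4 to the methylene end C7, and it joins O1 to C8, the carbon with the ethyl and ester groups.

What stands on the far side of the arrow? In `CC[C@@:8]1(C(=O)OC)[CH2:7][C:4](C)(C)[S:3][O:1]1` a five-membered ring runs from O1 to S3, on to C4, C7 and C8, and back to O1. The formal charges on S3 and O1 are gone, and S3 is a neutral sulfur between O1 and C4. C4 keeps its two methyl groups. C8 is now a stereocentre with four different neighbours: O1, C7, the ethyl group and the ester group.

What is the shape of the saddle point between the two sides? The transition state is exo, with the ester carbonyl group s-cis to the C7-C8 double bond, and the reacting atoms form a ring of five atoms there. C4-C7 and O1-C8 form in the same step.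

How high does this saddle point stand?

No structure was relaxed in a solvent: each number there rests on single points at the gas-phase geometries and is set against the gas phase; energies are electronic, at B3LYP-D3(BJ)/def2-SVP, the barrier counted from the complex of the two partners; 0.5 kcal/mol or less counts as about the same. The calculation gives this exo transition state, with its s-cis ester carbonyl group, a barrier of 18.4 kcal/mol in the gas phase.

Acetonitrile lowers the barrier by 0.6 kcal/mol in the conductor-like model and lowers it by 1.2 kcal/mol in SMD. Toluene lowers the barrier by 0.2 kcal/mol in the conductor-like model and lowers it by 0.7 kcal/mol in SMD: the first counts as about the same as in the gas phase. Between the two solvents in the conductor-like model the barrier differs by 0.4 kcal/mol, which counts as about the same.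

The charges are IAO charges. The labelled atoms are O1, S3 and C4 of the sulfur partner and C7 and C8 of the alkene: C4-C7 and O1-C8 form between them, and C4-S3 and C7-C8 drop to single bonds. The labelled atoms bear 0.33 e less charge, whatever its sign, at the transition state than at the reactant end of the path. Of every 100 steps computed alike whose labelled atoms bear over 0.10 e less charge, signs aside, at the transition state, acetonitrile in the conductor-like model lowers the barrier in 31, leaves it about the same in 36 and raises it in 33: this step is one of the 31 with the lower barrier; in SMD acetonitrile lowers this step's barrier. Oxidised sulfur needs a larger basis than def2-SVP. This step's gas-phase barrier is better taken from ωB97M-V/def2-TZVP, which on the same geometries gives 25.8 kcal/mol.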